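Begin with what the forecaster had on its desk. It saw the structures, the bonds that change, the level and the medium, and you should keep that short list in mind as we go. What did it lack? Every number of the calculation: it worked blind, with no energy, no distance and no charge in front of it. Here is the reaction it saw: `COC(=O)[CH:8]=[N+:3]=[N-:7].Clc1cccc(C[C:9]#[CH:5])c1>>COC(=O)[C@H:8]1[N:3]=[N:7][C:9](Cc2cccc(Cl)c2)=[CH:5]1`. As drawn, from left to right, this step is a 1,3-dipolar cycloaddition of a diazo compound to an alkyne. Partner A is `COC(=O)[CH:8]=[N+:3]=[N-:7]`, which bears N3, N7 and C8, and partner B is `[CH:5]#[C:9]Cc1cccc(Cl)c1`, which bears C5 and C9.

Read the drawing with me. In partner A, C8 carries the ester group and one hydrogen, and it is joined to N3, which is joined to N7. In partner B, C5 is the terminal carbon of the triple bond, and C9 carries the methylene group that leads to the chlorophenyl ring. Which bonds must form? Two of them, C8-C5 and N7-C9, and a five-membered ring closes through C8, N3, N7, C9 and C5. In the drawn product, C8-N3 drops to a single bond, and C5-C9 drops from a triple to a double bond.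

How would you reason from here? The forecaster reasoned that C8 would be the nucleophilic end of the dipole. It expected C5 to be the electrophilic end of the triple bond. It concluded that C8-C5 should be the more advanced of the two new bonds at the transition state, and that N7-C9 should be longer. The forecaster argued that bringing two molecules together should cost translational and rotational freedom. It concluded that this cost should add to the free-energy barrier. The forecaster judged that the transition state should stand roughly midway along the path.

Now to the calculation. What kind of path do you get? The path has a single stage. How high is the climb? Energies are given in free energy (harmonic, 1 M) at ωB97M-V/def2-TZVP//B3LYP-D3(BJ)/def2-SVP in the gas phase and a barrier is counted from the separated molecules, unless something else is named. The calculation opens with an 11.7 kcal/mol barrier above the separated molecules, in electronic energy at B3LYP-D3(BJ)/def2-SVP in the gas phase. Level after level on the same structures (the saddle point and the minima on both sides, from B3LYP-D3(BJ)/def2-SVP), the barrier in free energy (harmonic, 1 M) above the separated molecules in the gas phase reads 25.1 kcal/mol at B3LYP-D3(BJ)/def2-SVP, 24.4 kcal/mol at B3LYP-D3(BJ)/6-31G(d), 24.8 kcal/mol at PBE0-D3(BJ)/def2-SVP, 33.6 kcal/mol at ωB97X-D/def2-TZVP and 30.8 kcal/mol at ωB97M-V/def2-TZVP. The blind forecast of 27.5 kcal/mol for the barrier in free energy (harmonic, 1 M) above the separated molecules at ωB97M-V/def2-TZVP//B3LYP-D3(BJ)/def2-SVP in the gas phase lies 3.3 kcal/mol under the calculated value. The whole step comes with a reaction energy of -32.4 kcal/mol between the separate, relaxed molecules of the two sides, in free energy (harmonic, 1 M) at ωB97M-V/def2-TZVP//B3LYP-D3(BJ)/def2-SVP in the gas phase.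

Step onto the saddle point itself. The optimised structure has a C8-C5 distance of 2.19 Å at the transition state. The forecast of 2.20 Å for C8-C5 is 0.01 Å longer than the calculated value and counts as a hit. Turn to the nitrogen-carbon contact, where the calculation has an N7-C9 distance of 2.27 Å. The forecast of 2.55 Å for N7-C9 is 0.28 Å longer than the calculated value. For scale, compare a C8-C5 distance of 1.49 Å at the product end of the path and an N7-C9 distance of 1.44 Å.

What does it cost to reach that geometry? The electronic distortion energy of partner B at B3LYP-D3(BJ)/def2-SVP in the gas phase, 9.3 kcal/mol, is smaller than that of partner A, 21.5 kcal/mol. Set beside these is an electronic interaction energy of -19.2 kcal/mol between the two distorted partners at the transition state at B3LYP-D3(BJ)/def2-SVP in the gas phase. And which orbital pair lies closer in energy? The gap from the HOMO of partner B to the LUMO of partner A at B3LYP-D3(BJ)/def2-SVP, 4.7 eV, is smaller than the gap from the HOMO of partner A to the LUMO of partner B at B3LYP-D3(BJ)/def2-SVP, 6.2 eV.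

One last question remains: where on the path does the saddle point stand? The bond orders are of Wiberg's kind, in the IAO basis and the charges are IAO charges, at B3LYP-D3(BJ)/def2-SVP. Charge moves between the partners: partner A has given up 0.05 e of charge at the transition state, and partner B has taken up 0.05 e of charge at the transition state. In the framework of the reactants, the calculation has a C8-N3 bond order of 1.25 at the transition state, a C5-C9 bond order of 2.52 and an N3-N7 bond order of 2.29. The two new bonds show a C8-C5 bond order of 0.33 and an N7-C9 bond order of 0.28. C8-C5 has made 32% of its change in bond order, and N7-C9 has made 26% of its change in bond order. On average the two forming bonds stand at 29% of their change in bond order, and the calculation assigns a synchronicity of 0.89 at the transition state. The blind forecast that the transition state would be central does not hold: the saddle point is early.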